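`F[C:7]1=[CH:1][CH:2]=[CH:8][C@H:9]1[SiH3:3]>>F[C:7]1([SiH3:3])[CH:1]=[CH:2][CH:8]=[CH:9]1`

`c1coc([C:7]2=[CH:1][CH:2]=[CH:8][C@H:9]2[SiH3:3])c1>>c1coc([C:7]2([SiH3:3])[CH:9]=[CH:8][CH:2]=[CH:1]2)c1`

One class holds both reactions shown: taken from left to right as drawn, either one is a [1,5]-sigmatropic shift of a silyl group around a cyclopentadiene ring.

The single change between the two structures: the fluoro member has a fluorine atom on C7, and the 2-furyl member has a 2-furyl ring there, joined to C7 through the ring carbon next to its oxygen. On the left-hand side of each reaction stands a cyclopentadiene whose silyl group is on C9, the saturated ring carbon, which also holds one hydrogen. On the right-hand side stands its isomer, with C7 as the saturated ring carbon holding the silyl group. Bond changes, the same for both members: the right-hand side has Si3-C7 as a new bond, which the left-hand side lacks, and Si3-C9 is lost. Around the ring, C7-C1 drops to a single bond, C2-C8 drops to a single bond, C1-C2 rises to a double bond and C9-C8 rises to a double bond. Now the varied group: on both sides it sits directly on C7, an atom whose bonds change. On the left-hand side it is one ring bond away from C9, the carbon holding the silyl group; on the right-hand side it shares C7 with the silyl group.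

One definition serves both members: right-hand side less left-hand side, taken between the reactant and the product, each at its lowest located minimum; structures are not part of the comparison: reactants and products are those optimised at B3LYP-D3(BJ)/def2-SVP for both levels; reaction energies are ranked with their signs, the more negative being the lower, and not ranked at 1.0 kcal/mol or less apart; neither the kind of energy nor the medium changes: each number is an electronic reaction energy in the gas phase.

At B3LYP-D3(BJ)/def2-SVP the fluoro member shows a reaction energy of 9.3 kcal/mol, the 2-furyl member one of 8.8 kcal/mol; the two differ by 0.5 kcal/mol: too close to call.

Taken at ωB97M-V/def2-TZVP, the reaction energy is 8.4 kcal/mol in the fluoro member's case and 6.0 kcal/mol in the 2-furyl member's; the 2-furyl member's reaction energy is the lower of the two, by 2.4 kcal/mol.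

On paper, the 2-furyl member's reaction forwards and the fluoro member's backwards add up to an exchange, whose energy is the 2-furyl member's reaction energy less the fluoro member's.

As the level changes, the fluoro member's reaction energy shifts by -0.9 kcal/mol, the 2-furyl member's by -2.8 kcal/mol; that takes the difference from -0.5 kcal/mol to -2.4 kcal/mol: a change of 1.9 kcal/mol.

For this class the count runs over 132 pairs, which draw on 107 reactions: by size, reaction energies shift by 0.9 kcal/mol in the median and differences change by 0.9 kcal/mol; eight in ten differences change by no more than 1.6 kcal/mol; ranking is possible at B3LYP-D3(BJ)/def2-SVP for 112 pairs: at ωB97M-V/def2-TZVP the ranking comes out the same in 106, opposite in none, too close to call in 6; this pair was itself counted.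

Looking ahead to the next pair of this class, no correction is applied: the difference at B3LYP-D3(BJ)/def2-SVP is taken over at ωB97M-V/def2-TZVP, and eight times out of ten that misses by 1.6 kcal/mol or less; the lower member stays the lower in 106 of 112 pairs that can be ranked; here the difference is no steadier than a single reaction energy, whose median shift is 0.9 kcal/mol against 0.9 kcal/mol; agreement between the two settings is counted; the accuracy of either level is a separate matter.

This pair: a change of 1.9 kcal/mol in the difference, outside the 1.6 kcal/mol that covers eight pairs in ten; no ranking can be given at B3LYP-D3(BJ)/def2-SVP; at ωB97M-V/def2-TZVP the 2-furyl member is the lower.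

How often such an estimate holds was counted on some computed cases of the class; for further cases it may hold less often.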